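Notes to self, starting at the reactant end of the path, where every bond still stands as drawn on the left: `COC(=O)[C@@:9]12[C@H]([N+](=O)[O-])C[C@@H:4]([CH:6]=[CH:2]1)[O:3][C:1]2=O>>COC(=O)[C:9]1=[CH:2][CH:6]=[CH:4]C[C@H]1[N+](=O)[O-].O=[C:1]=[O:3]`. The step drawn here, read from left to right, is a retro-Diels-Alder loss of carbon dioxide from the bicyclic adduct of a 2-pyrone and an alkene.

The reactant, with its labels, is `COC(=O)[C@@:9]12[C@H]([N+](=O)[O-])C[C@@H:4]([CH:6]=[CH:2]1)[O:3][C:1]2=O`. Read it as a bicycle with C9 and C4 as the bridgeheads and three bridges of two atoms each running between them. One bridge is the ring alkene: C2 sits on C9, C6 sits on C4, and a double bond joins C2 and C6. A second bridge holds the carbonyl carbon C1 on C9 and the ring oxygen O3 on C4, with O3 joined to C1. C1 also carries a carbonyl oxygen that has no label. The third bridge is saturated: a carbon bearing the nitro group sits on C9, and a methylene carbon sits on C4.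

Now the groups at the reacting atoms. C9 has no hydrogen: its four bonds go to C1, C2, the nitro-bearing carbon and the carbon of a methyl ester group. C4 has one hydrogen, along with its bonds to O3, C6 and the methylene carbon. C2 and C6 carry one hydrogen each. The nitro group stands on the ring carbon next to C9, so it is one atom away from a reacting atom.

Two bonds break, C9-C1 and C4-O3, and no bond is drawn as forming between atoms that were apart. C1 leaves with both of its oxygens as `O=[C:1]=[O:3]`, and O3-C1 rises to a double bond. In the carbon ring, C9-C2 rises to a double bond, C6-C4 rises to a double bond, and C2-C6 drops to a single bond.

The other product is `COC(=O)[C:9]1=[CH:2][CH:6]=[CH:4]C[C@H]1[N+](=O)[O-]`, and its ring has six atoms. Its two ring double bonds are joined through a single bond. The methyl ester group stays on C9, now an alkene carbon, and the nitro-bearing carbon stays saturated, between C9 and the methylene carbon.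

How far has each of C9-C1 and C4-O3 come at the saddle point?

How far a bond has come means the share that it has made of its change in Wiberg bond order between the path's two ends; energies are electronic, at B3LYP-D3(BJ)/def2-SVP, in the gas phase, counted from the minimum at the reactant end of the path. The step has a barrier of 29.2 kcal/mol and a reaction energy of -17.9 kcal/mol. The saddle point has C9-C1 at 1.91 Å (bond order 0.49) and C4-O3 at 2.04 Å (bond order 0.35). 53%: so far, on the mean, the two breaking bonds have come at the saddle point; over 246 steps of the class, computed alike, the median is 54%, and the middle eight tenths run from 53% to 55%: this step lies at the lower edge of that span, within a point of its end. Up to a reaction energy of -9.5 kcal/mol, their median, these steps make up the more downhill half, with saddle points at a median of 54%; the other half at 54%: within a point of each other: in this class the two halves do not part; this step is of the more downhill half. Three classes, computed alike and ordered by their median reaction energies, each with that median and, behind it, the median of how far the bonds have come at its saddle points: 35 steps of the kind a 1,3-dipolar cycloaddition of a nitrile ylide to an imine: -56.2 kcal/mol, 26%; this step's own class, 246 steps: -9.5 kcal/mol, 54%; 328 steps of the kind a loss of carbon monoxide from a furan-2,3-dione to an alpha-oxoketene: +19.0 kcal/mol, 68%. In 0 of every 100 steps of this step's class the bond that stands in C9-C1's place is further along at the saddle point than the one in C4-O3's, in 100 the other way round; in 0 the two are level or no call can be made; in this step C4-O3 is the further along. Eight of ten or more of the steps of this step's class keep within one point of its median; allow for as much on a next step of the class.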